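`[H]/N=[C:7](/N)[O:9]N.C[CH:4]=[CH2:6]`

Student: If I quote a barrier for this addition to propene, how does the number depend on the level I name with it?

Tutor: Start with the ring of atoms in which the bonds change. At the saddle point the reacting atoms C4, C6, O9 and C7 form a ring of four atoms. You can read the whole step off the structures. One reactant is `[H]/N=[C:7](/N)[O:9]N`, where the carbon C7 carries an imine nitrogen, an amino group and the oxygen O9, and O9 in turn carries an amino group. The other reactant is propene, `C[CH:4]=[CH2:6]`, with the methyl group on C4 and the methylene end at C6. In the product `[H]/N=[C:7](/N)[C@@H:4](C)[CH2:6][O:9]N` the alkene has been inserted between C7 and O9. The bond C7-O9 breaks. The bond C4-C7 forms, and the bond C6-O9 forms. The bond C4-C6 drops to a single bond. C4 now bears four different groups and is a stereocentre.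

The saddle point and the minima on both sides were optimised at B3LYP-D3(BJ)/def2-SVP in the gas phase; every other level is a single point on those structures. Before any number, the convention: energies are given in electronic energy at B3LYP-D3(BJ)/def2-SVP in the gas phase, unless something else is named, and a barrier is counted from the separated molecules.

Two questions are open. What does each change of level do to the barrier? And how high is the barrier at each level?

Take the shifts in turn, beginning with the level that keeps the same basis set. For this saddle point, going from B3LYP-D3(BJ)/def2-SVP to B3LYP/def2-SVP//B3LYP-D3(BJ)/def2-SVP, in electronic energy in the gas phase, raises the barrier, counted from the separated molecules, by 6.6 kcal/mol. Next comes another functional with another basis set: going from B3LYP-D3(BJ)/def2-SVP to M06-2X/def2-TZVP//B3LYP-D3(BJ)/def2-SVP, in electronic energy in the gas phase, raises the barrier, counted from the separated molecules, by 8.7 kcal/mol. For the third of the other levels, going from B3LYP-D3(BJ)/def2-SVP to ωB97M-V/def2-TZVP//B3LYP-D3(BJ)/def2-SVP, in electronic energy in the gas phase, raises the barrier, counted from the separated molecules, by 7.2 kcal/mol.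

Now the barriers themselves, in the same order of levels. The geometry's own level yields a barrier of 59.2 kcal/mol in electronic energy above the separated molecules at B3LYP-D3(BJ)/def2-SVP in the gas phase. The single point beside it has a barrier of 65.8 kcal/mol in electronic energy above the separated molecules at B3LYP/def2-SVP//B3LYP-D3(BJ)/def2-SVP in the gas phase. Then comes a barrier of 67.9 kcal/mol in electronic energy above the separated molecules at M06-2X/def2-TZVP//B3LYP-D3(BJ)/def2-SVP in the gas phase. The calculation closes the series with a barrier of 66.3 kcal/mol in electronic energy above the separated molecules at ωB97M-V/def2-TZVP//B3LYP-D3(BJ)/def2-SVP in the gas phase.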